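`CC(=O)OCC[C:9]#[CH:8].C[S:2][OH:4]`

Two bonds have to be made, C8-H4 and C9-S2, and one has to be broken, O4-H4, in the reaction `CC(=O)OCC[C:9]#[CH:8].C[S:2][OH:4]>>CC(=O)OCC[C:9](=[CH2:8])[S@:2](C)=[O:4]`. As drawn, from left to right, this step is a syn addition of a sulfenic acid to an alkyne over five centres, giving the vinyl sulfoxide. The first reactant is a terminal alkyne: C8 is its end carbon and carries one hydrogen, while C9 is its inner carbon and carries a two-carbon chain ending at the oxygen of an acetate ester. The second reactant is methanesulfenic acid, in which S2 carries a methyl group and a single bond to O4, and O4 carries H4. Of the two alkyne carbons, the inner one receives the sulfur and the end one receives the hydrogen. C8-C9 is drawn triple in the alkyne and double in the product. In the product, C8 is a methylene end bearing two hydrogens, and C9 bears S2 as well as the chain. S2 is a sulfoxide sulfur drawn with a defined configuration, bearing the methyl group, C9 and O4, and O4 is doubly bonded to it with no hydrogen left. Barriers from the separated molecules, in electronic energy, in the gas phase, on geometries optimised at B3LYP-D3(BJ)/def2-SVP. At M06-2X/def2-TZVP this step's barrier is 13.4 kcal/mol, at ωB97M-V/def2-TZVP 12.7 kcal/mol: a move by -0.7 kcal/mol. Computed alike, 338 steps of its class show a median move of -0.6 kcal/mol; eight of ten moves range from -1.1 kcal/mol to -0.3 kcal/mol: this step lies inside that span. The barrier at ωB97M-V/def2-TZVP of a next step computed alike is estimated by its barrier at M06-2X/def2-TZVP with the class's median added, give or take 0.5 kcal/mol: among the steps counted the allowance covered eight of ten or more. The bare distance between this step's two barriers is 0.7 kcal/mol; counting the median in, the sum is 12.8 kcal/mol, the distance 0.1 kcal/mol: within the allowance. This step belongs to the 338 steps counted.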